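`C[C@@H:8](N)[CH:3]=[C:4]=O`

The bonds to be made are C3-H8 and C8-C4, and the bond to be broken is C8-H8, in the reaction `C[C@@H:8](N)[CH:3]=[C:4]=O>>C[C@@:8]1(N)[C:4](=O)[CH2:3]1`. The steps of one class all share one pattern of changing bonds between the same elements; in this step a carbon-carbon bond forms, a carbon-hydrogen bond forms, a carbon-hydrogen bond breaks and a carbon-carbon double bond becomes a single bond; the members are steps that start from one molecule, taken from a public data set and computed anew. For the class it counts which bonds change and which of them share an atom, nothing else in the molecule; no member has more than 9 non-hydrogen atoms. The reactant is a ketene: C3 and C4 are its two double-bonded carbons, C4 bears the oxygen by a second double bond and no hydrogen, and C3 bears one hydrogen. C3 is singly bonded to C8, a stereocentre that carries a methyl group, an amino group and the hydrogen H8. H8 is the one hydrogen that changes its carbon: C8-H8 breaks and C3-H8 forms in the same step. C8 and C4, two bonds apart in the reactant, become directly bonded: C8-C4 forms, and C3-C4 drops to a single bond. At the saddle point the reacting atoms form a ring of four atoms. The product is a cyclopropanone, with a three-membered ring of C3, C4 and C8: C4 is the ring's carbonyl carbon, C3 now bears two hydrogens, and C8 bears the methyl and amino groups and no hydrogen. One level throughout, B3LYP-D3(BJ)/def2-SVP, gas phase, geometries and harmonic frequencies included; in this class one molecule passes through the saddle point; each barrier is taken from the minimum at the reactant end of the path. To the electronic barrier is added the change in zero-point energy, the energy that a molecule's vibrations keep even at absolute zero. This step's barrier is 69.5 kcal/mol in electronic energy and 66.6 kcal/mol with zero-point energy: a correction of -2.9 kcal/mol. Among 53 steps of this class the correction runs from -4.1 kcal/mol to -2.7 kcal/mol in four cases of five, with -3.5 kcal/mol as its median; the step told here lies inside that range. To estimate a further step of this class, take 3.5 kcal/mol off its electronic barrier and expect to be within 0.8 kcal/mol, as for at least four in five counted steps. Here: 66.0 kcal/mol with the median correction, 66.6 kcal/mol by the calculation: 0.6 kcal/mol apart, inside the margin.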